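On the left stand `C[N:6]=[N+:5]=[N-:2]` and `COC(OC)[C:1]#[CH:3]`. The first carries a methyl group on N6, at one end of the chain N6, N5, N2, and N2 at the other end carries nothing. In the second, C1 and C3 share the triple bond. C3 carries one hydrogen, and C1 carries a carbon with two methoxy groups. As drawn, the whole step is `C[N:6]=[N+:5]=[N-:2].COC(OC)[C:1]#[CH:3]>>COC(OC)[c:1]1[n:2][n:5][n:6](C)[cH:3]1`.

Which bonds must form? N6-C3 forms and N2-C1 forms. The product ring has five atoms. As drawn, from left to right, this step is a 1,3-dipolar cycloaddition of an azide to an alkyne.

How high should the climb be from these structures? The forecaster judged the groups on both partners to be electronically mild. It reasoned that neither partner was activated. Both reactants would have to distort out of their linear geometries, and the azide would have to bend before the new bonds could form.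

And where should the step end? The forecaster argued that two pi bonds were traded for two sigma bonds and that a triazole ring was created. It reasoned that the triple bond was a high-energy reactant, and it expected a negative reaction energy.

Now the climb itself. Energies are given in electronic energy at ωB97M-V/def2-TZVP//B3LYP-D3(BJ)/def2-SVP in the gas phase and a barrier is counted from the separated molecules, unless something else is named. The calculation gives a barrier of 18.6 kcal/mol in electronic energy above the separated molecules at ωB97M-V/def2-TZVP//B3LYP-D3(BJ)/def2-SVP in the gas phase. The blind forecast of 25.0 kcal/mol for the barrier in electronic energy above the separated molecules at ωB97M-V/def2-TZVP//B3LYP-D3(BJ)/def2-SVP in the gas phase lies 6.4 kcal/mol over the calculated value.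

What changes when the count starts elsewhere? The same saddle point, seen from the complex, has a barrier of 23.8 kcal/mol in electronic energy above the complex of the two partners at ωB97M-V/def2-TZVP//B3LYP-D3(BJ)/def2-SVP in the gas phase. Counted from the complex of the two partners the barrier in electronic energy at B3LYP-D3(BJ)/def2-SVP in the gas phase is 8.0 kcal/mol higher than counted from the separated molecules. The depth of the complex is no sharp number here: in a double-zeta basis close partners borrow each other's basis functions, and that lowers both the complex and the transition state by a few kcal/mol against the separated molecules.

What do other levels make of the same geometries? The barrier in electronic energy above the separated molecules in the gas phase, always with the saddle point and the minima on both sides as optimised at B3LYP-D3(BJ)/def2-SVP, comes to 13.2 kcal/mol at B3LYP-D3(BJ)/def2-SVP, 12.9 kcal/mol at PBE0-D3(BJ)/def2-SVP, 21.0 kcal/mol at ωB97X-D/def2-TZVP and 18.6 kcal/mol at ωB97M-V/def2-TZVP. Two of these values can be set against the level of the geometries themselves. With B3LYP-D3(BJ)/def2-SVP as the reference, PBE0-D3(BJ)/def2-SVP//B3LYP-D3(BJ)/def2-SVP moves the barrier, counted from the separated molecules, by no more than 0.3 kcal/mol, in electronic energy in the gas phase: the two values count as about the same. With B3LYP-D3(BJ)/def2-SVP as the reference, ωB97X-D/def2-TZVP//B3LYP-D3(BJ)/def2-SVP gives a barrier, counted from the separated molecules, that is 7.8 kcal/mol higher, in electronic energy in the gas phase.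

Where does the step lead? The path has a -73.6 kcal/mol reaction energy in electronic energy between the minima at the two ends of the path at ωB97M-V/def2-TZVP//B3LYP-D3(BJ)/def2-SVP in the gas phase. It also has a -71.0 kcal/mol reaction energy in electronic energy between the minima at the two ends of the path at B3LYP-D3(BJ)/def2-SVP in the gas phase. The two sides show a -78.8 kcal/mol reaction energy in electronic energy between the separate, relaxed molecules of the two sides at ωB97M-V/def2-TZVP//B3LYP-D3(BJ)/def2-SVP in the gas phase. The blind forecast of -60.0 kcal/mol for the reaction energy in electronic energy between the separate, relaxed molecules of the two sides at ωB97M-V/def2-TZVP//B3LYP-D3(BJ)/def2-SVP in the gas phase lies 18.8 kcal/mol over the calculated value.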